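`COc1ccccc1[C:3]1=[C:7](C)[CH2:4][O:9][C:8](=O)[CH2:2]1`

Bonds to deal with: C2-C8 and C4-O9 break, and nothing new forms between atoms that start out unbonded. The rest is a change of bond order around the ring: C2-C3 rises to a double bond, C7-C4 rises to a double bond, O9-C8 rises to a double bond, and C3-C7 drops to a single bond. All of it belongs to one step: `COc1ccccc1[C:3]1=[C:7](C)[CH2:4][O:9][C:8](=O)[CH2:2]1>>COc1ccccc1[C:3]([C:7](C)=[CH2:4])=[CH2:2].O=[C:8]=[O:9]`.

The reactant is `COc1ccccc1[C:3]1=[C:7](C)[CH2:4][O:9][C:8](=O)[CH2:2]1`. Its ring is six-membered, with one ring oxygen and one ring carbonyl group. Going round by label, the ring runs C3, C7, C4, O9, C8, C2 and back to C3. C3 and C7 carry the ring's double bond. C3 bears the aryl group, a phenyl ring with a methoxy group on the carbon next to the point of attachment. C7 bears a methyl group. C4 and C2 are the two ring methylene carbons: C4 sits between C7 and O9, and C2 sits between C3 and C8. C8 is the carbonyl carbon, bonded to O9, to C2 and to the carbonyl oxygen.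

The ring opens into two molecules. C8, O9 and the carbonyl oxygen leave as carbon dioxide, `O=C=O`. The four carbons C2, C3, C7 and C4 make up the chain of the diene `[CH2:4]=[C:7](C)[C:3](=[CH2:2])c1ccccc1OC`. In that chain C2 and C4 are the methylene ends, and C3 and C7 are the inner carbons, joined to each other. The aryl group stays on C3, next to the methylene end C2, with its methoxy group in the same place on the phenyl ring. The methyl group stays on C7, next to the methylene end C4. The phenyl ring is the one ring left in the products.

38 reactions that we have computed ourselves make up a card of this reaction's class: each, as drawn, a retro-hetero-Diels-Alder loss of carbon dioxide from a 3,6-dihydro-2-pyranone to a diene, each with a path that joins its two ends; all of them start from a 3,6-dihydro-2-pyranone with groups at positions 4 and 5, and have an aryl or hetaryl group as their varied group; this reaction, of which the same holds, is not among them. The level is ωB97M-V/def2-TZVP//B3LYP-D3(BJ)/def2-SVP in the gas phase, the energies are electronic, and a barrier counts from the minimum at the reactant end of the path. On the card the middle eight tenths of the barriers run from 43.0 kcal/mol to 48.5 kcal/mol, around a median of 44.5 kcal/mol: that median is the estimate for this reaction. Tried on its own members, each left out in turn, the median of the others misses the calculated barrier by 1.7 kcal/mol on the mean; 71% of these estimates lie within two kcal/mol. Computed for this reaction itself, the barrier is 43.7 kcal/mol. That lies inside the span of the card's middle eight tenths. The estimate is 0.8 kcal/mol too high; this miss is smaller than the card's mean error, 1.7 kcal/mol. At the saddle point, for C2-C8 eight of ten of the card's reactions have 1.70 Å to 1.78 Å; their median, the estimate, is 1.75 Å, and the calculation gives 1.71 Å, 0.04 Å from it; for C4-O9 eight of ten of the card's reactions have 2.17 Å to 2.25 Å; their median, the estimate, is 2.22 Å, and the calculation gives 2.27 Å, 0.05 Å from it. The saddle point is central, judged by how far the bond changes have come.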